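Let us put both rings on the board and read them as drawn. We have `N[c:7]1[n:2][cH:8][o:3][cH:9]1` for the amino member and `O[c:7]1[n:2][cH:8][o:3][cH:9]1` for the hydroxy member. The ring has five atoms. C9 carries H9 and is bonded to O3 and to C7. C7 carries the group that varies and is bonded to N2. C8 lies between N2 and O3. In the step, written out for the amino member as `N[c:7]1[n:2][cH:8][o:3][cH:9]1>>N[C@@H:7]1[N:2]=[CH:8][O+:3]=[C-:9]1`, C9-H9 breaks and C7-H9 forms, and the three atoms C7, H9 and C9 make up the ring of the transition state. The one change we make therefore sits directly on an atom that receives a bond. In the product C7 has four substituents, and C9 is drawn with a negative formal charge beside a positive O3.

What would we guess from the drawings alone? The forecaster reasoned that C7 would take on partial positive character while the hydrogen crosses. It thought that a lone pair on the attached group should steady that charge. Nitrogen was expected to share its pair more readily than oxygen would. The forecaster assumed that the same donation would also steady the starting ring, and it judged that this should count for less than the effect at the saddle point.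

Now we need energies, and our convention is this: the level is ωB97M-V/def2-TZVP//B3LYP-D3(BJ)/def2-SVP in the gas phase and the energies are given in electronic energy, unless something else is named; a barrier is counted from the minimum at the reactant end of the path. On the two barriers, the forecast that the amino member would have the lower barrier holds: the barrier for the amino member, 66.6 kcal/mol, is lower than that for the hydroxy member, 68.9 kcal/mol. Going from one member to the other, the calculation gives that the barrier of the hydroxy member lies 2.3 kcal/mol above that of the amino member. On the size of that gap, the forecast of 2.0 kcal/mol for the gap by which the amino member would lie below the other came out 0.3 kcal/mol too small, which counts as a hit.

Next we look at the two transition states, and for that we need a yardstick: the bond orders are of Wiberg's kind, in the IAO basis, at B3LYP-D3(BJ)/def2-SVP. The group stands on C7. We ask about C7-H9 to begin with. At this level of theory C7-H9 has covered 70% of the way to its product bond order at the transition state of the amino member, and C7-H9 has covered 69% of the way to its product bond order at the transition state of the hydroxy member. Then the bond that is given up: the calculation finds that C9-H9 has covered 75% of the way to its product bond order at the transition state of the amino member, and C9-H9 has covered 73% of the way to its product bond order at the transition state of the hydroxy member. Within each member, C9-H9 and C7-H9 are about equally far along at the transition state of the amino member, and C9-H9 and C7-H9 are about equally far along at the transition state of the hydroxy member. Setting the pair side by side at this level, the two members are about the same in the mean share of their change in bond order that the two forming and breaking bonds have made, the share of its change in bond order that C7-H9 has made, the share of its change in bond order that C9-H9 has made and the synchronicity, all at the transition state. As for the place along the path, the calculation gives that the transition state is late in both members.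

That leaves the end of the step. At this level the reaction energy in electronic energy between the minima at the two ends of the path at ωB97M-V/def2-TZVP//B3LYP-D3(BJ)/def2-SVP in the gas phase for the hydroxy member, 63.3 kcal/mol, is higher than that for the amino member, 60.8 kcal/mol. What comes with the lower barrier in this pair?

In this pair the lower barrier at ωB97M-V/def2-TZVP goes with the lower reaction energy between the minima at the two ends of the path.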